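In `C[SiH:1](C)[O:9]/[C:4](C(F)(F)F)=[CH:5]\[C:8](C1CC1)=[O:6]>>C[SiH:1](C)[O:6]/[C:8](C1CC1)=[CH:5]\[C:4](C(F)(F)F)=[O:9]`, O6-Si1 forms. In the same step, O9-Si1 breaks. The step drawn here, read from left to right, is a 1,5-shift of a silyl group between the two oxygens of a silyl enol ether of a 1,3-dicarbonyl compound.

Si1 bears two methyl groups and one hydrogen, and all three stay on it from left to right; its bond to oxygen is the one bond at silicon that is exchanged. In the reactant, O9 is singly bonded to Si1 and to C4. C4 carries a trifluoromethyl group and is joined by a double bond to C5, which bears one hydrogen. C5 is singly bonded to C8, and C8 carries a cyclopropyl group, a three-membered carbon ring, and a double bond to O6, the oxygen of a ketone. The chain O9, C4, C5, C8, O6 links the two oxygens through three carbons, and Si1 passes from one end of that chain to the other. Along the chain, C8-C5 rises to a double bond and C4-O9 rises to a double bond, and O6-C8 drops to a single bond and C5-C4 drops to a single bond. The trifluoromethyl group stays on C4, the cyclopropyl group stays on C8, and the hydrogen stays on C5. The two ends of the chain differ as drawn, so reactant and product are two distinct isomers. New in the product `C[SiH:1](C)[O:6]/[C:8](=[CH:5]\[C:4](=[O:9])C(F)(F)F)C1CC1` are the silicon-oxygen bond at O6, which now belongs to the enol ether on C8, and the ketone at C4, with O9 as its oxygen.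

Counted from the reactant at its lowest located minimum: electronic energies, gas phase, geometries from B3LYP-D3(BJ)/def2-SVP throughout. This step's barrier reads 8.7 kcal/mol at B3LYP-D3(BJ)/def2-SVP and 9.5 kcal/mol at B3LYP-D3(BJ)/def2-TZVP, a move by +0.8 kcal/mol. Over 49 steps of the class, computed alike, that change has a median of +0.8 kcal/mol; its middle eight tenths run from +0.2 kcal/mol to +1.5 kcal/mol: this step lies inside that span. The barrier at B3LYP-D3(BJ)/def2-SVP with the class's median added came within 0.7 kcal/mol of the barrier at B3LYP-D3(BJ)/def2-TZVP in eight of ten or more of these steps: allow for as much on a next step of the class. For this step too the sum came within the allowance: 9.5 kcal/mol, 0.0 kcal/mol from its barrier at B3LYP-D3(BJ)/def2-TZVP.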